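`CC/[C:3](=[C:7](\C)[N-:10][N+:8]#[C:2]C)[CH3:5]`

The bonds to look at are H5-C5, which has to break, and H5-C2, which has to form, in `CC/[C:3](=[C:7](\C)[N-:10][N+:8]#[C:2]C)[CH3:5]>>CC[C:3](/[C:7](C)=[N:10]\[N:8]=[CH:2]\C)=[CH2:5]`. Read the arrow the way you read any scheme: H5 starts on C5, the methyl carbon attached to C3, and ends on C2, the carbon triple-bonded to N8, which carries a methyl group of its own. The rest of the chain changes with it. C5-C3 rises to a double bond, C7-N10 rises to a double bond and C3-C7 drops to a single bond. The formal charges on N8 and N10 are gone on the right-hand side, where N8 and C2 share a double bond.

The step drawn here, read from left to right, is a [1,6] shift of hydrogen from a methyl group, cis to the dipole on the far carbon of the vinyl group, to the nitrile carbon of an N-vinyl nitrile imine, giving an azine. This shift is one of two rival steps of this nitrile imine, and this calculation does not show it to beat the other, ring closure to a 4H-pyrazole.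

For anybody planning around this molecule, the open questions are plain ones. How high is the barrier to moving H5? How much does that number differ from one level of theory to the next? And what is the reaction energy, level by level?

The saddle point and the minima on both sides were optimised at B3LYP-D3(BJ)/def2-SVP in gas phase, and every other level named below is a single point on those structures. What follows is electronic energy at B3LYP-D3(BJ)/def2-SVP in the gas phase, with each barrier counted from the reactant at its lowest located minimum, wherever nothing else is named.

Start with what each change of level does to the barrier. Take the dispersion term on its own: at B3LYP-D3(BJ)/def2-SVP, in electronic energy, the D3(BJ) dispersion term lowers the barrier, counted from the reactant at its lowest located minimum, by 1.9 kcal/mol. Keeping that functional and changing the basis set, from B3LYP-D3(BJ)/def2-SVP to B3LYP-D3(BJ)/6-31G(d)//B3LYP-D3(BJ)/def2-SVP the barrier, counted from the reactant at its lowest located minimum, moves by 0.9 kcal/mol: the two values count as about the same; both barriers are in electronic energy in the gas phase. Changing functional and basis set at once, from B3LYP-D3(BJ)/def2-SVP to M06-2X/6-311+G(d,p)//B3LYP-D3(BJ)/def2-SVP the barrier, counted from the reactant at its lowest located minimum, rises by 2.1 kcal/mol; both barriers are in electronic energy in the gas phase. A further pair of functional and basis set brings the last shift: from B3LYP-D3(BJ)/def2-SVP to ωB97M-V/def2-TZVP//B3LYP-D3(BJ)/def2-SVP the barrier, counted from the reactant at its lowest located minimum, rises by 1.4 kcal/mol; both barriers are in electronic energy in the gas phase.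

Now the barriers themselves, in the same order of levels. With the saddle point and the minima on both sides kept as optimised at B3LYP-D3(BJ)/def2-SVP, the barrier in electronic energy above the reactant at its lowest located minimum in the gas phase comes to 23.4 kcal/mol at B3LYP-D3(BJ)/def2-SVP, 25.3 kcal/mol at B3LYP/def2-SVP, 22.5 kcal/mol at B3LYP-D3(BJ)/6-31G(d), 25.5 kcal/mol at M06-2X/6-311+G(d,p) and 24.8 kcal/mol at ωB97M-V/def2-TZVP.

For the whole step, the first figure is a -20.6 kcal/mol reaction energy at B3LYP-D3(BJ)/def2-SVP in the gas phase, in electronic energy, between the reactant and the product, each at its lowest located minimum. Beside it stands a -19.2 kcal/mol reaction energy at B3LYP/def2-SVP//B3LYP-D3(BJ)/def2-SVP in the gas phase, in electronic energy, between the reactant and the product, each at its lowest located minimum. The change of basis set brings a -22.9 kcal/mol reaction energy at B3LYP-D3(BJ)/6-31G(d)//B3LYP-D3(BJ)/def2-SVP in the gas phase, in electronic energy, between the reactant and the product, each at its lowest located minimum. The remaining two pairs of functional and basis set give a -26.1 kcal/mol reaction energy at M06-2X/6-311+G(d,p)//B3LYP-D3(BJ)/def2-SVP in the gas phase, in electronic energy, between the reactant and the product, each at its lowest located minimum and a -28.0 kcal/mol reaction energy at ωB97M-V/def2-TZVP//B3LYP-D3(BJ)/def2-SVP in the gas phase, in electronic energy, between the reactant and the product, each at its lowest located minimum.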